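In `CC[C:5](C)=[N+:1]=[N-:4].COC(=O)[CH:3]=[CH2:7]>>CC[C@:5]1(C)[N:1]=[N:4][CH2:7][C@@H:3]1C(=O)OC`, the reacting carbon C5 carries an ethyl group and a methyl group, and the reacting carbon C3 carries a methyl ester group. As drawn, from left to right, this step is a 1,3-dipolar cycloaddition of a diazo compound to an alkene. The diazo compound is a chain of three atoms, C5, N1 and N4, drawn with double bonds C5-N1 and N1-N4, a formal positive charge on N1 and a formal negative charge on the terminal N4. The alkene is methyl acrylate, with its double bond between C3 and C7; C3 bears one hydrogen beside the ester group, and C7 is a methylene end. The right side holds one neutral molecule with a ring of five atoms: C5, N1, N4, C7 and C3. Two bonds are new on that side. C5-C3 forms, joining the two carbons that bear the substituents, and N4-C7 forms, joining the terminal nitrogen to the methylene end. C5-N1 drops to a single bond, and C3-C7 drops to a single bond. In the ring, C5 is bonded to the ethyl group, the methyl group, N1 and C3. The product is drawn with a defined configuration at both C5 and C3. Both levels are run on one set of geometries, from B3LYP-D3(BJ)/def2-SVP; by reaction energy is meant the difference between the separate, relaxed molecules of the two sides; the comparison is of electronic energies in the gas phase. At B3LYP-D3(BJ)/def2-SVP this step's reaction energy is -35.9 kcal/mol; at ωB97M-V/def2-TZVP it is -42.1 kcal/mol; that is a shift of -6.2 kcal/mol. Among the 719 steps counted for this class, the shift has its median at -5.9 kcal/mol; -7.4 kcal/mol to -4.4 kcal/mol holds eight of ten; this step is among those counted and lies inside that span. For a further step in this class, the estimate of the reaction energy at ωB97M-V/def2-TZVP is the value at B3LYP-D3(BJ)/def2-SVP less 5.9 kcal/mol; the margin is 1.5 kcal/mol, as far as that span reaches from the median; the margin tells how well the one level can stand in for the other in this class, not how accurate either is. This step by the rule: -35.9 kcal/mol less 5.9 kcal/mol comes to -41.8 kcal/mol; at ωB97M-V/def2-TZVP the calculation gives -42.1 kcal/mol; 0.3 kcal/mol apart, inside the margin.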